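`CO[C:3]1=[C:2](OC(C)C)[CH2:6][S:9](=O)(=O)[CH2:8]1>>CO[C:3]([C:2](OC(C)C)=[CH2:6])=[CH2:8].O=[S:9]=O`

`CO[C:3]1=[C:2](c2ncco2)[CH2:6][S:9](=O)(=O)[CH2:8]1>>CO[C:3]([C:2](c1ncco1)=[CH2:6])=[CH2:8].O=[S:9]=O`

As drawn, from left to right, either reaction is a cheletropic loss of sulfur dioxide from a 3-sulfolene to a diene.

In the isopropoxy member and the oxazol-2-yl member alike, the reactant is a five-membered ring of four carbon atoms and one sulfur atom, and the sulfur carries two doubly bonded oxygen atoms. The ring runs through C3, C2, C6, S9 and C8, with a double bond between C3 and C2 and a methoxy group on C3. In both reactions C6-S9 breaks and C8-S9 breaks, and no bond forms between atoms that were apart. Within the carbon framework, C6-C2 rises to a double bond, C3-C8 rises to a double bond, and C2-C3 drops to a single bond. The one group that is changed stands on C2: in the isopropoxy member an isopropoxy group, attached through its oxygen; in the oxazol-2-yl member an oxazol-2-yl group, attached through the oxazole carbon between nitrogen and oxygen. C2 itself has no bond to sulfur, and its bonds to C3 and C6 both change order; C6, directly beside it, is bonded to S9 in the ring. The products are sulfur dioxide and an open-chain diene, with methylene ends at C6 and C8, the methoxy group on C3 and the changed group on C2.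

Both members' barriers are counted from the reactant at its lowest located minimum; at 1.0 kcal/mol or less a gap counts as too close to call; every barrier below is an electronic energy in the gas phase; the energies at both levels rest on the geometries optimised at B3LYP-D3(BJ)/def2-SVP.

At B3LYP-D3(BJ)/def2-SVP the calculation gives 18.1 kcal/mol for the isopropoxy member and 20.6 kcal/mol for the oxazol-2-yl member: the isopropoxy member has the lower one, by 2.5 kcal/mol.

The isopropoxy member's barrier stands at 32.4 kcal/mol and the oxazol-2-yl member's at 33.5 kcal/mol at ωB97M-V/def2-TZVP; the gap is 1.1 kcal/mol, and the lower barrier is the isopropoxy member's.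

From B3LYP-D3(BJ)/def2-SVP to ωB97M-V/def2-TZVP the isopropoxy member's barrier moves by +14.3 kcal/mol and the oxazol-2-yl member's by +12.9 kcal/mol; the gap between the two, counted as the oxazol-2-yl member's barrier less the isopropoxy member's, changes from +2.5 kcal/mol to +1.1 kcal/mol, by 1.4 kcal/mol.

Taking the counted pairs of the class together, 397 pairs of 293 reactions, a barrier's move has a median size of 13.9 kcal/mol, a gap's move one of 0.6 kcal/mol, and eight of ten gaps move by no more than 1.1 kcal/mol; among the 225 pairs with a called gap at B3LYP-D3(BJ)/def2-SVP the order is the same at ωB97M-V/def2-TZVP for 188, the other way round for none and too close to call for 37; this pair is one of those counted.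

When a further pair of the class is taken up, the gap at ωB97M-V/def2-TZVP is usually found within 1.1 kcal/mol of the gap at B3LYP-D3(BJ)/def2-SVP; against a gap's 0.6 kcal/mol, a barrier's own median move is 13.9 kcal/mol: twice as much or more; these numbers are on the change of level alone, not on how true either level is.

This pair's gap moves by 1.4 kcal/mol, beyond the 1.1 kcal/mol that eight of ten keep; the isopropoxy member has the lower barrier at B3LYP-D3(BJ)/def2-SVP and at ωB97M-V/def2-TZVP alike: the order holds.

How often such an estimate holds was counted on some computed cases of the class; for further cases it may hold less often.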